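The question is which bonds change in `c1c2ccc(cc2ccc1OC)-c1cc(c[c:1]c1OC[CH:7]=[CH2:3])C=O>>c1c(OC)cc2c(cc(cc2)-c2cc(c[c:1]3[CH2:3][CH:7]COc23)C=O)c1`, and how high the barrier to that change is. C3-C1 forms, and no bond breaks as drawn. C3-C7, drawn double in the reactant, drops to a single bond. In the reactant as drawn, C1 is the ring carbon that carries the radical; in the product as drawn, the radical sits on C7. As drawn, the step is an attack of an aryl radical on an allyl group that closes a six-membered ring. Which groups stand near the reacting atoms? C1 has two ring neighbours: a carbon bearing hydrogen and the carbon bearing the oxygen. That oxygen is joined through a methylene group to C7, and C3 is a methylene end. The formyl group and the methoxynaphthyl group stand on the same aryl ring, each separated from C1 by one ring atom. How far apart are C3 and C1 at the saddle point, and what has become of C3-C7 there? The reactant has C3-C7 measuring 1.32 Å at the reactant end. At the saddle point the calculation places C3-C1 measuring 2.31 Å at the transition state, alongside C3-C7 measuring 1.34 Å at the saddle. The product has a C3-C1 separation of 1.51 Å at the path's end and C3-C7 measuring 1.48 Å at the path's end. How high does the barrier lie, and what is the reaction energy? For the energies, the scale is gas-phase free energy (298 K, 1 atm, low modes after Grimme), from the starting minimum. A neural network potential named OrbMol v2 yielded the energies and geometries. Ring closure through this transition state faces a barrier that comes to 8.6 kcal/mol. The step comes with a -36.6 kcal/mol reaction energy between the minima at either end. A single starting conformer lies behind the barrier. The potential imitates ωB97M-V with def2-TZVPD.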